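What did the forecaster have in hand, and what was withheld? It had the two drawn structures, the list of bonds that change, and the method to be used; it had no computed number of any kind. The reactant is `[H]/[C-:3]=C(\N)[N+:1](=C)[CH3:5]` and the product is `C=[N:1]/C(N)=[CH:3]\[CH3:5]`. Read as drawn, the reactant carries a formal negative charge on C3 and a formal positive charge on N1, and one carbon bearing an amino group stands between these two atoms. The methyl carbon C5 is attached to N1. In the product both formal charges are gone and the methyl group is attached to C3. Two bonds change: C5-N1 breaks, and C5-C3 forms.

How would one get from that drawing to a barrier? The forecaster pictured the methyl group bridging N1 and C3 in a four-centred arrangement. It reasoned that this would resemble a displacement at carbon whose attacking atom and leaving atom are tied together by a single intervening carbon. Bending the chain so that C5 could reach C3 was expected to be costly, and some conjugation in the middle of the chain was expected to be given up. Against this, the forecaster judged the anionic carbon to be a strong nucleophile and the cationic nitrogen to be a good leaving group. It thought that the cancelling of the two charges should supply a strong driving force. Weighing cost against drive, the forecaster guessed a barrier well above what a proton transfer or a bond rotation would need.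

What would the bridged structure look like? The forecaster expected the methyl group to be held almost symmetrically between its two partners. The forming bond was expected to be the slightly longer of the two, since the forecaster thought that a carbon-carbon bond should be intrinsically longer than a carbon-nitrogen bond. The forecaster argued that a bridge of this sort should be symmetric by nature despite the driving force, so the guess for the position of the transition state was central.

Now to the calculation, beginning with the question of whether there is one event or several: the path has a single stage. The saddle point is identified by a single imaginary frequency of 658i cm-1. Where does the methyl carbon stand there? Start with the bond to nitrogen. The optimised structures have C5-N1 measuring 1.48 Å at the reactant end of the path and C5-N1 measuring 1.99 Å at the transition state. On this distance, the forecast of 1.95 Å for C5-N1 came out 0.04 Å too short, which counts as a hit. Then the other side of the bridge. The computed path shows C5-C3 measuring 2.34 Å and C5-C3 measuring 1.49 Å at the product end of the path. The blind forecast of 2.15 Å for C5-C3 at the transition state came out 0.19 Å too short.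

Distances alone do not say how much bonding is present, and a further measure has to be defined: charges are IAO charges and bond orders are Wiberg bond orders in the IAO basis, at B3LYP-D3(BJ)/def2-SVP. By that measure the saddle point has C5-C3 with a bond order of 0.46 at the transition state and C5-N1 with a bond order of 0.46. Set against the whole change of each bond, C5-C3 stands at 41% of its change in bond order, and C5-N1 stands at 53% of its change in bond order. For the pair, on average the two forming and breaking bonds stand at 47% of their change in bond order. Regarding the place of the saddle point along the path, the blind forecast that the transition state would be central holds: the transition state is central.

What remains is the height, and a height means nothing until its convention is fixed: energies are given in electronic energy at ωB97M-V/def2-TZVP//B3LYP-D3(BJ)/def2-SVP in the gas phase, unless something else is named, and a barrier is counted from the minimum at the reactant end of the path. How much energy does the whole step set free? The two minima are separated by a reaction energy of -69.1 kcal/mol in electronic energy between the minima at the two ends of the path at ωB97M-V/def2-TZVP//B3LYP-D3(BJ)/def2-SVP in the gas phase. How much does the answer for the barrier depend on the functional? One alternative gives a barrier in electronic energy above the minimum at the reactant end of the path at B3LYP-D3(BJ)/def2-SVP in the gas phase that comes to 39.3 kcal/mol. Another gives a barrier in electronic energy above the minimum at the reactant end of the path at M06-2X/def2-TZVP//B3LYP-D3(BJ)/def2-SVP in the gas phase that comes to 43.2 kcal/mol. The reference value for the methyl shift is a barrier in electronic energy above the minimum at the reactant end of the path at ωB97M-V/def2-TZVP//B3LYP-D3(BJ)/def2-SVP in the gas phase that comes to 42.1 kcal/mol. As for the height, the blind forecast of 30.0 kcal/mol for the barrier in electronic energy above the minimum at the reactant end of the path at ωB97M-V/def2-TZVP//B3LYP-D3(BJ)/def2-SVP in the gas phase came out 12.1 kcal/mol too low.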